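Bonds to make and break, as drawn in `COC(=O)[c:6]1c(=O)o[cH:1][cH:7][cH:3]1.FC(F)(F)[CH:4]=[CH2:2]>>COC(=O)[C@@:6]12C(=O)O[C@@H:1]([CH:7]=[CH:3]1)[CH2:2][C@H:4]2C(F)(F)F`: C6-C4 and C1-C2 form, and no pair of bonded atoms comes apart.

As drawn, from left to right, this step is a Diels-Alder reaction of a 2-pyrone with an alkene.

Two molecules stand on the left. The pyrone is a six-membered lactone ring of five carbons and one oxygen, and its drawn ring double bonds are C6-C3 and C7-C1. The alkene is a three-carbon molecule with its double bond at C4-C2. C2 is the methylene end of that bond, and C4 bears the trifluoromethyl group and a hydrogen. On the pyrone, C6 bears the methyl ester group and stands beside the ring carbonyl carbon, while C1 bears a hydrogen and stands beside the ring oxygen. Each new bond pairs one end of the alkene with one of these two atoms: C4 joins the ester-bearing C6, and C2 joins the oxygen-bearing C1.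

One molecule stands on the right, a bridged bicycle with C6 and C1 as its bridgeheads. Three two-atom bridges link them: the carbonyl carbon with the ring oxygen, C3 with C7, and C4 with C2. C6-C3, C7-C1 and C4-C2 each drop to a single bond, and C3-C7 rises to a double bond. The product is drawn with defined configuration at C6, C1 and C4.

The level is B3LYP-D3(BJ)/def2-SVP in the gas phase, for geometries and harmonic frequencies too; both reaction energies are taken between the separate, relaxed molecules of the two sides, the reactant side's energy being taken off the product side's; in this class two molecules become one. The correction of this step is +4.4 kcal/mol: its reaction energy is -28.7 kcal/mol in electronic energy and -24.3 kcal/mol with zero-point energy. Every vibration keeps some energy even at absolute zero, its zero-point energy; two molecules end as one, so free motion has turned into further vibrations, and the product side holds more zero-point energy. Class aside, over 22,029 computed steps in which two molecules become one, none larger than 28 non-hydrogen atoms, the median correction is +4.5 kcal/mol, four in five from +3.4 kcal/mol to +5.6 kcal/mol; for a similar step of a class not counted here: add 4.5 kcal/mol to its electronic reaction energy; margin 1.1 kcal/mol. That count is mostly of cycloadditions, though, and a whole class of any kind can lie outside its margin. Narrowed to this class (317 counted steps) the median correction is +4.5 kcal/mol and four in five fall between +4.1 kcal/mol and +4.9 kcal/mol; this step's own correction lies inside that range. The reaction energy with zero-point energy of a further step of this class is estimated by its electronic reaction energy plus 4.5 kcal/mol, the margin being 0.4 kcal/mol (how far that range reaches from its median); what the margin covers is the correction's spread, not the error of a reaction energy. Worked on this step, the rule by the count of molecules gives -24.2 kcal/mol; computed: -24.3 kcal/mol; 0.1 kcal/mol apart, inside the count's margin of 1.1 kcal/mol. With the class's median instead, -28.7 kcal/mol plus 4.5 kcal/mol makes -24.2 kcal/mol, 0.1 kcal/mol away from the computed -24.3 kcal/mol, inside the class's margin of 0.4 kcal/mol; of the two rules neither lands nearer.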